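`C=[C:1](C)[N:5](N)[CH:8]=[C:3](N)[NH2:4]`

Note to self, one molecule splitting into two. C1 carries a methyl group and a methylene end and is bonded to N5. N5 carries an amino group and links C1 to C8, and C8 is double-bonded to C3. C3 carries an amino group and also N4, and N4 carries H4.

The reaction as drawn: `C=[C:1](C)[N:5](N)[CH:8]=[C:3](N)[NH2:4]>>C=[CH:1]C.[H]/[N:4]=[C:3](N)/[CH:8]=[N:5]/N`.

C1-H4 is the new bond, while N4-H4 and N5-C1 are lost. C3-N4 rises to a double bond, N5-C8 rises to a double bond, and C3-C8 drops to a single bond. The transition state holds a ring of six atoms: H4, N4, C3, C8, N5 and C1.

From the structures the forecaster expected the hydrogen transfer and the loss of the carbon-nitrogen bond to run as one event, with no intermediate on either side. The forecaster reasoned that N4-H4 would loosen first because that bond would be polarised. It reasoned that C1-H4 would form only as C1 came free from N5. The forecaster expected a central transition state with H4 midway between N4 and C1. The forecaster reasoned that the barrier would come from two bonds breaking against one new bond and a gain in conjugation.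

Conventions for these notes: what follows is electronic energy at B3LYP-D3(BJ)/def2-SVP in the gas phase wherever nothing else is named, with each barrier counted from the minimum at the reactant end of the path. Likewise, bond orders are Wiberg bond orders in the IAO basis and charges are IAO charges.

The shape of the path: the blind forecast that the path would run in one stage holds: the path runs in one stage. Take N5-C1, N4-H4 and C1-H4 as the bonds to watch: at 24% of the stretch of the path in which the bonds change the electronic energy at B3LYP-D3(BJ)/def2-SVP in the gas phase is 38.1 kcal/mol above the minimum at the reactant end of the path, with C1-H4 at 2.09 Å (bond order 0.03), N4-H4 at 1.01 Å (0.87), N5-C1 at 1.82 Å (0.79).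

How high does the path go? The calculation gives a barrier in electronic energy above the minimum at the reactant end of the path at B3LYP-D3(BJ)/def2-SVP in the gas phase that comes to 54.7 kcal/mol. Beside it stands a barrier in electronic energy above the minimum at the reactant end of the path at ωB97M-V/def2-TZVP//B3LYP-D3(BJ)/def2-SVP in the gas phase that comes to 63.5 kcal/mol. On the height of the climb, the blind forecast of 42.0 kcal/mol for the barrier in electronic energy above the minimum at the reactant end of the path at B3LYP-D3(BJ)/def2-SVP in the gas phase lies 12.7 kcal/mol under the calculated value.

Where does the transition state lie? The transition state comes at 53% of the stretch of the path in which the bonds change. The blind forecast that the transition state would be central does not hold: judged by how far the bond changes have come, the transition state is early.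

Do the two bonds to H4 change together or one after the other? The forecast that N4-H4 would change before C1-H4 along the path does not hold: along the path N4-H4 and C1-H4 change together. And N5-C1 against those two? Along the path N5-C1 changes before C1-H4, and along the path N5-C1 changes before N4-H4. N5-C1 reaches half of its change at 40% of the stretch of the path in which the bonds change, N4-H4 reaches half of its change at 59% of that stretch, and C1-H4 reaches half of its change at 60% of that stretch.

Same three bonds again, for N5-C1 and for H4 between N4 and C1: at 53% of the stretch of the path in which the bonds change the electronic energy at B3LYP-D3(BJ)/def2-SVP in the gas phase is 54.7 kcal/mol above the minimum at the reactant end of the path, with C1-H4 at 1.65 Å (bond order 0.22), N4-H4 at 1.11 Å (0.67), N5-C1 at 2.22 Å (0.36).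

The point at 53% of that stretch is not the path's end: its energy stands 48.6 kcal/mol above the minimum at the product end of the path. The step comes with a 6.1 kcal/mol reaction energy in electronic energy between the minima at the two ends of the path at B3LYP-D3(BJ)/def2-SVP in the gas phase.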